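`COC[C:2]1=[C:8](c2ccccc2)[O:9][C:3](=[O:6])[C:4]1=[O:10]>>COC[C:2]([C:8](c1ccccc1)=[O:9])=[C:4]=[O:10].[C-:3]#[O+:6]`

`c1ccc([C:8]2=[C:2](C3OCCO3)[C:4](=[O:10])[C:3](=[O:6])[O:9]2)cc1>>[O+:6]#[C-:3].c1ccc([C:8](=[O:9])[C:2](C2OCCO2)=[C:4]=[O:10])cc1`

Each of the two reactions drawn here, read from left to right, is a loss of carbon monoxide from a furan-2,3-dione to an alpha-oxoketene.

What stays the same in the methoxymethyl member and the 1,3-dioxolan-2-yl member is the core: a five-membered ring of four carbons and one oxygen, holding two adjacent carbonyl groups and one carbon-carbon double bond. Around the ring the atoms run C2, C8, O9, C3, C4 and back to C2. C3 lies between the ring oxygen O9 and C4 and carries the carbonyl oxygen O6. C4 carries the carbonyl oxygen O10. C8 bears a phenyl group and is double-bonded to C2. In both reactions two bonds break, O9-C3 and C3-C4, and no bond forms between atoms that were apart. C3 leaves with O6 as carbon monoxide, and C3-O6 rises to a triple bond. In the open chain that remains, O9-C8 rises to a double bond, C2-C8 drops to a single bond and C4-C2 rises to a double bond. C8 is then a ketone carbon bearing the phenyl group, and C2, C4 and O10 make up the ketene unit.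

The one group that is changed sits on C2. In the methoxymethyl member it is a methylene carbon bearing a methoxy group; in the 1,3-dioxolan-2-yl member it is the carbon between the two oxygens of a second five-membered ring. C2 is an end of neither breaking bond: it stands next to C4, an end of C3-C4, and the group stays on C2 in the ketene.

The energies at both levels rest on the geometries optimised at B3LYP-D3(BJ)/def2-SVP; for either member a barrier is the height above the reactant at its lowest located minimum; two barriers that lie 1.0 kcal/mol or less apart count as too close to call; all barriers here are electronic energies in the gas phase.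

At B3LYP-D3(BJ)/def2-SVP the calculation gives 33.7 kcal/mol for the methoxymethyl member and 32.4 kcal/mol for the 1,3-dioxolan-2-yl member; between the two lies a gap of 1.3 kcal/mol, the 1,3-dioxolan-2-yl member being the lower.

At B3LYP-D3(BJ)/def2-TZVP, the methoxymethyl member has a barrier of 29.8 kcal/mol and the 1,3-dioxolan-2-yl member one of 28.6 kcal/mol, a gap of 1.2 kcal/mol with the 1,3-dioxolan-2-yl member as the lower.

With the change of level the methoxymethyl member's barrier moves by -3.9 kcal/mol and the 1,3-dioxolan-2-yl member's by -3.8 kcal/mol; the 1,3-dioxolan-2-yl member's barrier less the methoxymethyl member's makes a gap of -1.3 kcal/mol before the change and of -1.2 kcal/mol after, a move of 0.1 kcal/mol.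

Across 345 counted pairs of 238 reactions in this class, 3.4 kcal/mol is the median size of a barrier's move and 0.2 kcal/mol that of a gap's; eight of ten gaps move by 0.7 kcal/mol or less; among the 196 pairs with a called gap at B3LYP-D3(BJ)/def2-SVP the order is the same at B3LYP-D3(BJ)/def2-TZVP for 179, the other way round for none and too close to call for 17; the count holds this pair too.

As for a further pair of this class, the gap at B3LYP-D3(BJ)/def2-SVP stands for the gap at B3LYP-D3(BJ)/def2-TZVP, give or take 0.7 kcal/mol in eight cases of ten; a single barrier is another matter: its median move, 3.4 kcal/mol, is at least twice the gap's, 0.2 kcal/mol; what is counted is how the change of level carries through a pair, not the error of either level.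

The gap of this pair moves by 0.1 kcal/mol, which lies within the 0.7 kcal/mol of eight in ten; the pair's order holds: the 1,3-dioxolan-2-yl member has the lower barrier at B3LYP-D3(BJ)/def2-SVP and at B3LYP-D3(BJ)/def2-TZVP.

How often such an estimate holds was counted on some computed cases of the class; for further cases it may hold less often.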